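We begin with what the forecaster has on its board: the drawing `Cl[C:8](/[CH:5]=[CH:4]\[CH3:9])=[CH:1]\c1ccccc1>>Cl/[C:8](=[CH:5]/[CH:4]=[CH2:9])[CH2:1]c1ccccc1`, the bonds marked as changing, the level and the medium. What it lacks is every number of the calculation, so it has only the structures to reason from.

Let us read that drawing slowly, as it does. On the left, a methyl group, C9, hangs on C4, and C4 is double-bonded to C5. C5 is joined by a single bond to C8, which carries the chlorine, and C8 is double-bonded to C1, which carries the phenyl ring. On the right, H9 has left C9 and sits on C1. H9-C9 breaks and H9-C1 forms. Along the chain, C9-C4 and C5-C8 rise to double bonds, while C4-C5 and C8-C1 drop to single bonds. The chlorine and the phenyl ring stay on their carbons.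

The step drawn here, read from left to right, is a [1,5]-sigmatropic hydrogen shift.

Now we follow the forecaster's thinking. The forecaster pictured H9 bound to both C9 and C1 at the top of the climb, above a five-carbon chain closed into a cyclic arrangement. The phenyl ring on C1 should lose its conjugation with the double bonds of the chain on the way to the benzyl-type product. The forecaster reasoned that this loss would leave the product less stable than the reactant, and it expected the step to run uphill. The forecaster judged that an uphill step would make the bond to C1 slightly shorter than the bond to C9, and it expected both to stay long and partial. The forecaster argued that H9 would have to stretch from both carbons at once in that cyclic arrangement, and it reasoned that the uphill balance would add to this cost. The forecaster concluded that the transition state would be central.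

Now we bring in the calculation, and we take the geometry ahead of the energies. We stand at the carbon that gives up its hydrogen, where the path opens with H9-C9 at 1.10 Å at the reactant end of the path. Next comes H9-C9 at 1.44 Å at the transition state. The forecast of 1.48 Å for H9-C9 came out 0.04 Å too long, which counts as a hit.

We walk over to the receiving carbon, where the path closes on H9-C1 at 1.10 Å at the product end of the path. Back up the path lies H9-C1 at 1.42 Å at the transition state. The forecast of 1.42 Å for H9-C1 came out exactly right, which counts as a hit.

How far have the bonds come at the saddle point? We need one convention on the board for that: bond orders are Wiberg bond orders in the IAO basis and charges are IAO charges, at B3LYP-D3(BJ)/def2-SVP. The two bonds to the migrating hydrogen carry an H9-C1 bond order of 0.46 at the transition state and an H9-C9 bond order of 0.45. H9-C1 stands at 49% of its change in bond order, and H9-C9 stands at 53% of its change in bond order. On average the two forming and breaking bonds stand at 51% of their change in bond order. The blind forecast that the transition state would be central holds: this is a central transition state.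

We can write a little more beside that. At the transition state, H9-C9 and H9-C1 are about equally far along, and the calculation adds a synchronicity of 0.96 at the transition state. Along the path the bonds change in one stage, and along the path H9-C9 and H9-C1 change together. On the carbon chain, a C9-C4 bond order of 1.40 at the transition state stands beside a C5-C8 bond order of 1.45. The other pair on the chain has a C4-C5 bond order of 1.43 and a C8-C1 bond order of 1.29.

What remains on the board is the energy. Unless something else is named, barriers are counted from the minimum at the reactant end of the path and given in enthalpy, in the gas phase, at ωB97M-V/def2-TZVP//B3LYP-D3(BJ)/def2-SVP. Between the two ends of the step we write down a reaction energy of 2.3 kcal/mol between the minima at the two ends of the path, in enthalpy at ωB97M-V/def2-TZVP//B3LYP-D3(BJ)/def2-SVP in the gas phase. For the climb itself, the calculation arrives at a barrier that comes to 34.4 kcal/mol above the minimum at the reactant end of the path, in enthalpy at ωB97M-V/def2-TZVP//B3LYP-D3(BJ)/def2-SVP in the gas phase. The blind forecast of 38.0 kcal/mol for the barrier in enthalpy above the minimum at the reactant end of the path at ωB97M-V/def2-TZVP//B3LYP-D3(BJ)/def2-SVP in the gas phase came out 3.6 kcal/mol too high.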